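`FC(F)c1cccc[c:2]1[N+:7]#[C-:8]`

Which bonds have to be made and which broken, among C2, N7 and C8, in `FC(F)c1cccc[c:2]1[N+:7]#[C-:8]>>FC(F)c1cccc[c:2]1[C:8]#[N:7]`?

As drawn, from left to right, this step is a rearrangement of an isocyanide to a nitrile.

C2-C8 is the bond to be made, and C2-N7 is the bond to be broken. C2 is a ring carbon and stays in the ring on both sides. The new bond joins it to C8, and the lost bond joined it to N7.

What is the molecule on the reactant side? It is a benzene ring with two substituents on neighbouring ring carbons: an isocyano group and a difluoromethyl group. The isocyano group is attached through its nitrogen, N7, at C2. Its carbon, C8, stands at the open end of the group, and the drawing gives it a formal negative charge. N7 is drawn with a formal positive charge.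

What is the molecule on the product side? It is a benzene ring with a cyano group on C2. This group is attached through its carbon, C8, and its nitrogen, N7, now stands at the open end. The drawing of this molecule has no formal charges.

What sits beside the reacting atoms? The ring carbon next to C2 carries the difluoromethyl group, a single carbon bearing two fluorine atoms and one hydrogen.

In this class one molecule becomes another; energies, geometries and harmonic frequencies alike come from B3LYP-D3(BJ)/def2-SVP, gas phase; both reaction energies are taken between the reactant and the product, each at its lowest located minimum, the reactant side's energy being taken off the product side's; each species counts as an ideal gas at 1 atm, 298.15 K. The electronic reaction energy of this step, -19.0 kcal/mol, becomes -18.8 kcal/mol in free energy: the correction amounts to +0.2 kcal/mol. The correction splits into +0.3 kcal/mol from zero-point energy and thermal enthalpy and -0.1 kcal/mol from the entropy term. Over 14,077 computed steps of every class in which one molecule becomes another (up to 26 non-hydrogen atoms), the median correction is 0.0 kcal/mol, four in five from -1.7 kcal/mol to +2.8 kcal/mol; where no class is known, nothing is added to the electronic reaction energy; keep a margin of 2.8 kcal/mol. Narrowed to this class (192 counted steps) the median correction is +0.4 kcal/mol and four in five fall between +0.1 kcal/mol and +0.5 kcal/mol; this step lies inside that range. On a further step of the class the estimate of the reaction energy in free energy is its electronic reaction energy plus 0.4 kcal/mol, give or take 0.3 kcal/mol, that range's farthest reach from its median; what the margin covers is the correction's spread, not the error of a reaction energy. This step by the coarser rule: -19.0 kcal/mol unchanged, against -18.8 kcal/mol from the calculation, a gap of 0.2 kcal/mol, inside that rule's margin of 2.8 kcal/mol. The class's rule, worked likewise: -19.0 kcal/mol plus 0.4 kcal/mol gives -18.6 kcal/mol, 0.2 kcal/mol from the computed -18.8 kcal/mol, inside the class's margin of 0.3 kcal/mol; the two estimates are equally close.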